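`C[SiH:3](C)[CH2:1]/[CH:7]=[CH:8]/c1cccc(F)c1>>C[SiH:3](C)[C@H:8](c1cccc(F)c1)[CH:7]=[CH2:1]`

`CC(C)(C)/[CH:8]=[CH:7]/[CH2:1][SiH:3](C)C>>CC(C)(C)[C@H:8]([SiH:3](C)C)[CH:7]=[CH2:1]`

The pair shown is made of two reactions of a single class: from left to right as drawn, a 1,3-silyl shift of an allylsilane each time.

One group is changed from one member to the other: on C8 the 3-fluorophenyl member has a benzene ring bearing a fluorine, and the tert-butyl member has a carbon bearing three methyl groups. On the left-hand side of each reaction stands an open-chain silane: Si3 carries two methyl groups and a hydrogen and is bonded to the methylene carbon C1, C1 is bonded to C7, and C7 is joined to C8 by a double bond. On the right-hand side stands its isomer, with Si3 on C8 and with C1 as the methylene end of a vinyl group on C8. The right-hand side has a new bond Si3-C8, and C1-C7 rises to a double bond. The bond Si3-C1 is lost, and C7-C8 drops to a single bond. The changed group is bonded directly to C8 on both sides, and C8 is an atom whose bonds change: on the left-hand side it is an alkene carbon, and on the right-hand side it carries Si3, C7, the changed group and a hydrogen. In the 3-fluorophenyl member the fluorine stands on the ring, meta to the attachment at C8.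

The structures of reactants and products were optimised once, at B3LYP-D3(BJ)/def2-SVP, and both levels use them; two reaction energies within 1.0 kcal/mol of each other are too close to call; otherwise the more negative one is named as the lower; gas phase and electronic energy are common to the four reaction energies; for both members the reaction energy is taken between the reactant and the product, each at its lowest located minimum, right-hand side less left-hand side.

For the reaction energy at B3LYP-D3(BJ)/def2-SVP the calculation returns 5.5 kcal/mol for the 3-fluorophenyl member and 4.2 kcal/mol for the tert-butyl member; the tert-butyl member's reaction energy is the lower of the two, by 1.3 kcal/mol.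

At ωB97M-V/def2-TZVP the reaction energy of the 3-fluorophenyl member is 3.7 kcal/mol and that of the tert-butyl member 4.0 kcal/mol; the two differ by 0.3 kcal/mol: too close to call.

On paper, the tert-butyl member's reaction forwards and the 3-fluorophenyl member's backwards add up to an exchange, whose energy is the tert-butyl member's reaction energy less the 3-fluorophenyl member's.

Between B3LYP-D3(BJ)/def2-SVP and ωB97M-V/def2-TZVP the shifts in reaction energy are -1.8 kcal/mol for the 3-fluorophenyl member, -0.2 kcal/mol for the tert-butyl member; the difference between the two changes by 1.6 kcal/mol, from -1.3 kcal/mol to +0.3 kcal/mol.

Within the class (245 counted pairs from 186 reactions), the median sizes are 0.8 kcal/mol for the shift of a reaction energy and 0.6 kcal/mol for the change of a difference; in eight pairs out of ten the change stays at 1.6 kcal/mol or less; 137 pairs can be ranked at B3LYP-D3(BJ)/def2-SVP, and at ωB97M-V/def2-TZVP the ranking is unchanged in 94, reversed in none and lost, as too close, in 43; this pair was itself counted.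

Given a further pair from this class, take the difference as it stands at B3LYP-D3(BJ)/def2-SVP and use that value at ωB97M-V/def2-TZVP: eight pairs out of ten stay within 1.6 kcal/mol; in 94 of the 137 ranked pairs the lower member stays the same; single reaction energies are shifted more, but less than twice as much: 0.8 kcal/mol against 0.6 kcal/mol in the median; whether either level is right in itself, these counts do not say.

This pair's own difference changes by 1.6 kcal/mol between the two settings, within the rule's 1.6 kcal/mol; at B3LYP-D3(BJ)/def2-SVP the lower reaction energy belongs to the tert-butyl member; at ωB97M-V/def2-TZVP the call is too close.

How often such an estimate holds was counted on some computed cases of the class; for further cases it may hold less often.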